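`C/[CH:5]=[CH:3]/[O:4][B:9](C)C.C[CH:2]=[O:7]`

A methyl group sits on C5 and another on C2 in `C/[CH:5]=[CH:3]/[O:4][B:9](C)C.C[CH:2]=[O:7]>>C[C@H:5]([CH:3]=[O:4])[C@@H:2](C)[O:7][B:9](C)C`, and B9 carries two methyl groups. The left side holds two molecules, `C/[CH:5]=[CH:3]/[O:4][B:9](C)C` and `C[CH:2]=[O:7]`; the right side holds one, `C[C@H:5]([CH:3]=[O:4])[C@@H:2](C)[O:7][B:9](C)C`. As drawn, from left to right, this step is an aldol addition of a boron enolate to an aldehyde over a ring of six in which boron passes from the enolate's oxygen to the aldehyde's. The enolate has a double bond between C5 and C3, and O4 stands on C3 and is bonded to B9. As drawn, O4 and the methyl group on C5 lie on opposite sides of that double bond. The aldehyde has a double bond between C2 and O7, and C2 carries one hydrogen. Two bonds are new on the product side: C5-C2, which links the carbon chains of the two reactants, and B9-O7, which places the boron on the oxygen of the former aldehyde. One bond is gone, as O4-B9 breaks. C5-C3 drops to a single bond, O7-C2 drops to a single bond, and C3-O4 rises to a double bond. The aldehyde group of the product is the one at C3, which carries one hydrogen. The product is an open chain, and it is drawn with a defined configuration at C5 and at C2, each of which bears four different groups. A reaction energy here is the product side's energy less the reactant side's, taken between the separate, relaxed molecules of the two sides; throughout this class two molecules become one; the geometries, the harmonic frequencies and the energies all come from one level, B3LYP-D3(BJ)/def2-SVP in the gas phase. In electronic energy the reaction energy is -25.1 kcal/mol, with zero-point energy -21.4 kcal/mol: this step's correction comes to +3.7 kcal/mol. Every vibration keeps some energy even at absolute zero, its zero-point energy; one molecule made from two has more vibrations than the two had together. Over 22,029 computed steps of every class in which two molecules become one (up to 28 non-hydrogen atoms), the middle one of the corrections is +4.5 kcal/mol; four in five stay between +3.4 kcal/mol and +5.6 kcal/mol; for a similar step of a class not counted here: add 4.5 kcal/mol to its electronic reaction energy; margin 1.1 kcal/mol. That count is mostly of cycloadditions, though, and a whole class of any kind can lie outside its margin. Within the class, over 54 counted steps, the correction has its median at +4.2 kcal/mol; +3.5 kcal/mol to +4.8 kcal/mol holds four of five; the step told here stands inside that range. For a further step of the class: add 4.2 kcal/mol to its electronic reaction energy to obtain the one with zero-point energy; margin 0.7 kcal/mol (how far that range reaches from its median); the margins told here describe the correction's spread, not the reaction energy's accuracy. On this step the coarser rule gives -20.6 kcal/mol against -21.4 kcal/mol computed: 0.8 kcal/mol apart, inside the coarser rule's margin of 1.1 kcal/mol. By the class's rule the estimate is -25.1 kcal/mol plus 4.2 kcal/mol, or -20.9 kcal/mol: a gap of 0.5 kcal/mol to the computed -21.4 kcal/mol, inside that rule's margin of 0.7 kcal/mol; on this step the class's rule is the closer of the two.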